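`C=[N:3][C:9](=O)CO.C[C:6]#[CH:8]`

Two bonds have to be made in this step, C9-C8 and C6-N3, and one bond, C9-N3, has to be broken. The reactants are `C=[N:3][C:9](=O)CO`, in which N3 carries the acyl carbon C9, and the alkyne `C[C:6]#[CH:8]`, whose carbons C6 and C8 are joined by a triple bond. In the product `C=[N:3]/[C:6](C)=[CH:8]\[C:9](=O)CO` the alkyne carbons stand between N3 and C9: N3 is now bonded to the methyl-bearing C6, and C9, still carrying its carbonyl oxygen and the hydroxymethyl group, is bonded to C8. The bond C6-C8 is drawn triple on the reactant side and double on the product side. At the saddle point the reacting atoms N3, C6, C8 and C9 form a ring of four atoms.

The saddle point and the minima on both sides of it were optimised at B3LYP-D3(BJ)/def2-SVP in the gas phase; the remaining levels are single points on those geometries. What this case can show is limited to one saddle point and three levels. How high is the barrier at the geometry's own level? What does the dispersion term contribute to that number? What does the step to a different level do to it?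

A convention comes before any energy: barriers are counted from the separated molecules; unless something else is named they are given in electronic energy, in the gas phase, at B3LYP-D3(BJ)/def2-SVP.

The dispersion term is taken up at the start of the comparison: at B3LYP-D3(BJ)/def2-SVP, in electronic energy, the D3(BJ) dispersion term lowers the barrier, counted from the separated molecules, by 5.9 kcal/mol. The second comparison is a single point on the same geometries: set against B3LYP-D3(BJ)/def2-SVP, ωB97M-V/def2-TZVP//B3LYP-D3(BJ)/def2-SVP raises the barrier, counted from the separated molecules, by 5.9 kcal/mol, both in electronic energy in the gas phase.

With the shifts stated, the barriers themselves can be set side by side: on the geometries optimised at B3LYP-D3(BJ)/def2-SVP, the saddle point's and those of the minima on both sides, the barrier in electronic energy above the separated molecules in the gas phase comes to 32.2 kcal/mol at B3LYP-D3(BJ)/def2-SVP, 38.1 kcal/mol at B3LYP/def2-SVP and 38.1 kcal/mol at ωB97M-V/def2-TZVP.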